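Look at what sits on the reacting atoms. In `[CH2:9]=[N+:4]([O-:7])c1ccccc1` a phenyl ring sits on N4, which carries a formal plus charge; N4 is double-bonded to the methylene carbon C9 and single-bonded to O7, which carries a formal minus charge. In `[CH:6]#[C:2]CC#N` the triple bond joins C2 and C6: C2 bears a methylene group with the cyano group on it, and C6 is the terminal carbon with one hydrogen.

Here is the step as drawn: `c1ccc([N+:4](=[CH2:9])[O-:7])cc1.N#CC[C:2]#[CH:6]>>N#CC[C:2]1=[CH:6][CH2:9][N:4](c2ccccc2)[O:7]1`. As drawn, from left to right, this step is a 1,3-dipolar cycloaddition of a nitrone to an alkyne.

Now take your pencil and read the drawing atom by atom, as you would at the board. C9 joins C6 and O7 joins C2, so two bonds form: O7 goes to the substituted carbon, C9 to the terminal one. C9-N4 drops to a single bond and C6-C2 drops to a double bond. Count round the drawn product and you find a five-membered ring. In that ring O7 stands between N4 and C2, and C9 stands between N4 and C6. The phenyl ring stays on N4, the methylene with its cyano group stays on C2, and the product is drawn with no formal charges. The triple bond of the cyano group is drawn alike on both sides. Every atom of both partners ends up in the product.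

Now to the calculation. For all that comes, here the level is B3LYP-D3(BJ)/def2-SVP in the gas phase, energies are told in electronic energy and a barrier is measured from the complex of the two partners, save where something else is named. Also, by bond order is meant the Wiberg bond order in the IAO basis. Along the path the bonds change in one stage.

Keep your eye on C9-C6 and O7-C2. How long are they at a point on the way up? In the calculation, 24% into the stretch of the path in which the bonds change, the electronic energy at B3LYP-D3(BJ)/def2-SVP in the gas phase stands at 9.1 kcal/mol above the complex of the two partners; C9-C6 is 2.38 Å long (bond order 0.18), O7-C2 is 2.29 Å long (0.15).

Where does the transition state lie? The transition state is reached at 38% of the stretch of the path in which the bonds change. Judged by how far the bond changes have come at the transition state, 29% on average (under 40% early, over 60% late), the transition state is early; the per cent of the stretch says where it lies on the way, which is another measure.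

How high is the barrier there? The calculation finds a 10.8 kcal/mol barrier at B3LYP-D3(BJ)/def2-SVP in the gas phase, in electronic energy, above the complex of the two partners. Beside it stands a 14.1 kcal/mol barrier at ωB97M-V/def2-TZVP//B3LYP-D3(BJ)/def2-SVP in the gas phase, in electronic energy, above the complex of the two partners.

Past that point, what do you see at C9-C6 and O7-C2? On the computed path, 49% into the stretch of the path in which the bonds change, the electronic energy at B3LYP-D3(BJ)/def2-SVP in the gas phase stands at 9.0 kcal/mol above the complex of the two partners; C9-C6 is 2.06 Å long (bond order 0.50), O7-C2 is 2.06 Å long (0.39). The point at 49% of that stretch is not the path's end: its energy stands 56.9 kcal/mol above the minimum at the product end of the path. The step comes out with a -47.9 kcal/mol reaction energy at B3LYP-D3(BJ)/def2-SVP in the gas phase, in electronic energy, between the minima at the two ends of the path.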